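The question: for the step `[CH2:6]=[CH:2][CH:7]=[CH2:9].Clc1ccccc1[CH:8]=[O:4]>>Clc1ccccc1[C@H:8]1[CH2:6][CH:2]=[CH:7][CH2:9][O:4]1`, how high is the barrier, how long are the two new bonds at the transition state, and where on the path does the saddle point stand?

The forecaster could see the structures, the bonds that change, the level and the medium, and it had none of the calculated numbers. Two bonds form, C6-C8 and C9-O4, and they close a six-membered ring in the product. C2-C7 rises to a double bond, while C6-C2, C7-C9 and C8-O4 each drop to a single bond. C8 bears the aryl ring with its chlorine. The step drawn here, read from left to right, is a hetero-Diels-Alder reaction of a diene with a heterodienophile. Partner A is `[CH2:6]=[CH:2][CH:7]=[CH2:9]`, which bears C2, C6, C7 and C9, and partner B is `[O:4]=[CH:8]c1ccccc1Cl`, which bears O4 and C8.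

The forecaster expected the aldehyde carbonyl to be a poor dienophile in the absence of an acid. It reasoned that the chlorine-bearing aryl ring would lower the accepting orbital of the carbonyl somewhat. It also expected a cost at C8, which would pyramidalize and give up conjugation with the ring. The forecaster concluded that the barrier should be clearly higher than for an all-carbon partner of comparable substitution. The forecaster judged that C8 would be the electrophilic end and C6 the nucleophilic end. It expected C6-C8 to be the short one of the new bonds at the transition state, with O4 still distant from C9. It pictured the ring as partly closed with one bond still long. The forecaster concluded that the transition state should be central on the path.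

Now the energies. Unless something else is named, an energy here is an electronic energy at ωB97M-V/def2-TZVP on geometries from B3LYP-D3(BJ)/def2-SVP in the gas phase and a barrier is counted from the separated molecules. To reach the saddle point both partners must change shape, and that costs energy. The electronic distortion energy of partner A at B3LYP-D3(BJ)/def2-SVP in the gas phase, 27.8 kcal/mol, is larger than that of partner B, 12.2 kcal/mol. The contact between the two brings an electronic interaction energy of -21.9 kcal/mol between the two distorted partners at the transition state at B3LYP-D3(BJ)/def2-SVP in the gas phase. The 27.8 kcal/mol of electronic energy to distort partner A, the 12.2 kcal/mol of electronic energy to distort partner B and the electronic interaction energy of -21.9 kcal/mol between them add up to the barrier of 18.1 kcal/mol in electronic energy above the separated molecules at B3LYP-D3(BJ)/def2-SVP in the gas phase. For the height of the climb, the calculation gives a barrier of 23.3 kcal/mol at ωB97M-V/def2-TZVP//B3LYP-D3(BJ)/def2-SVP in the gas phase, in electronic energy, above the separated molecules. The blind forecast of 29.0 kcal/mol for the barrier in electronic energy above the separated molecules at ωB97M-V/def2-TZVP//B3LYP-D3(BJ)/def2-SVP in the gas phase was 5.7 kcal/mol too high. The two ends of the step are separated by a reaction energy of -26.5 kcal/mol at ωB97M-V/def2-TZVP//B3LYP-D3(BJ)/def2-SVP in the gas phase, in electronic energy, between the separate, relaxed molecules of the two sides.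

Next comes the geometry of the saddle point, starting with the new carbon-carbon bond. The optimised structure has a C6-C8 distance of 2.09 Å at the transition state, and the path ends with a C6-C8 distance of 1.54 Å at the product end of the path. The blind forecast of 2.05 Å for C6-C8 at the transition state was 0.04 Å too short, which counts as a hit. The new carbon-oxygen bond is the second length to read. Here the structure has a C9-O4 distance of 1.96 Å, and the path ends with a C9-O4 distance of 1.42 Å at the product end of the path. The blind forecast of 2.35 Å for C9-O4 at the transition state was 0.39 Å too long.

What do the orbitals and charges of the two partners look like? Partner A has the HOMO of partner A at -6.5 eV at B3LYP-D3(BJ)/def2-SVP and the LUMO of partner A at -1.0 eV at B3LYP-D3(BJ)/def2-SVP. Partner B has the HOMO of partner B at -7.2 eV at B3LYP-D3(BJ)/def2-SVP and the LUMO of partner B at -2.2 eV at B3LYP-D3(BJ)/def2-SVP. Of the two orbital pairings, the gap from the HOMO of partner A to the LUMO of partner B at B3LYP-D3(BJ)/def2-SVP, 4.4 eV, is smaller than the gap from the HOMO of partner B to the LUMO of partner A at B3LYP-D3(BJ)/def2-SVP, 6.2 eV. Bond orders are Wiberg bond orders in the IAO basis and charges are IAO charges, at B3LYP-D3(BJ)/def2-SVP. Across the saddle point, partner A has given up 0.21 e of charge at the transition state, and partner B has taken up 0.21 e of charge at the transition state. At the terminal carbon that meets the oxygen, the charge goes from -0.28 e on C9 at the reactant end of the path to -0.12 e on C9 at the transition state. The oxygen itself goes from -0.40 e on O4 at the reactant end of the path to -0.43 e on O4 at the transition state.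

How far have the bonds come at the saddle point? Within partner A the structure has a bond order of 1.41 for C6-C2, a bond order of 1.44 for C2-C7 and a bond order of 1.43 for C7-C9. The carbonyl of partner B has a bond order of 1.40 for C8-O4. For the new bonds, the bond order of C6-C8 at the transition state, 0.44, and that of C9-O4, 0.41, are about the same. C6-C8 has covered 45% of the way to its product bond order at the transition state, and C9-O4 has covered 42% of the way to its product bond order. At the transition state, C6-C8 and C9-O4 are about equally far along. Along the path C6-C8 and C9-O4 change together, and the path has a single stage. On average the two forming bonds stand at 44% of their change in bond order at the transition state. The blind forecast that the transition state would be central holds: the saddle point is central.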